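`N#Cc1cccc([B:4](c2cccc(C#N)c2)[CH2:2][C:1]#[N:8])c1`

What sits where: in all six members B4 carries two identical groups and a cyanomethyl chain. B4 is bonded to the methylene carbon C2, C2 to the nitrile carbon C1, and C1 to the nitrile nitrogen N8. Drawn for the 3-cyanophenyl member: `N#Cc1cccc([B:4](c2cccc(C#N)c2)[CH2:2][C:1]#[N:8])c1>>N#Cc1cccc([B:4](c2cccc(C#N)c2)[N:8]=[C:1]=[CH2:2])c1`. B4-N8 forms and B4-C2 breaks in the same step, C2-C1 rises to a double bond, and C1-N8 drops from a triple to a double bond.

Only the two groups on B4 change from member to member, and they sit directly on the reacting boron. Four members carry substituted phenyl rings, each bonded through a ring carbon. The cyano group stands meta to boron in the 3-cyanophenyl member and para in the 4-cyanophenyl member, `[N:8]#[C:1][CH2:2][B:4](c1ccc(C#N)cc1)c1ccc(C#N)cc1`. Both fluorines stand meta in the 3,5-difluorophenyl member. The pentafluorophenyl member, `[N:8]#[C:1][CH2:2][B:4](c1c(F)c(F)c(F)c(F)c1F)c1c(F)c(F)c(F)c(F)c1F`, has fluorine on every remaining ring carbon, two of them ortho to boron. The 2-furyl member, `[N:8]#[C:1][CH2:2][B:4](c1ccco1)c1ccco1`, has a ring oxygen right next to the carbon bonded to boron. The propyl member, `CCC[B:4]([CH2:2][C:1]#[N:8])CCC`, has no ring at all: two saturated carbon chains stand on B4. That makes three groups by drawing: phenyl rings, furyl rings, open chains.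

The forecaster reasoned that the barrier would depend on how willing boron would be to accept the nitrogen lone pair. It reasoned that electron-poor groups on boron should lower the barrier and that electron-rich groups should raise it. The forecaster expected that the pentafluorophenyl member would come lowest because its groups would withdraw the most. The forecaster expected that the 4-cyanophenyl member would sit below the 3-cyanophenyl member because the para cyano group would conjugate through the ring with boron. The 3,5-difluorophenyl member should come next because two meta fluorines would withdraw inductively and would also donate weakly. The forecaster expected that the 2-furyl member would sit above the substituted phenyls because the ring oxygen would push density into boron. The forecaster expected that the propyl member would have the highest barrier because propyl groups would donate inductively and offer nothing to stabilise the transition state.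

Convention for every energy below: barriers are counted from the reactant at its lowest located minimum; unless something else is named they are given in electronic energy, in the gas phase, at ωB97M-V/def2-TZVP//B3LYP-D3(BJ)/def2-SVP.

The blind forecast that the barriers would rise in the order the pentafluorophenyl member, the 4-cyanophenyl member, the 3-cyanophenyl member, the 3,5-difluorophenyl member, the 2-furyl member and the propyl member does not hold: in rising order of the barrier in electronic energy above the reactant at its lowest located minimum at ωB97M-V/def2-TZVP//B3LYP-D3(BJ)/def2-SVP in the gas phase: the 4-cyanophenyl member, 24.7 kcal/mol, and the 3,5-difluorophenyl member, 25.0 kcal/mol, and the 3-cyanophenyl member, 25.2 kcal/mol, and the pentafluorophenyl member, 25.6 kcal/mol, about the same; the propyl member, 28.0 kcal/mol; the 2-furyl member, 36.0 kcal/mol.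

Across the six, the spread comes to a range of 11.3 kcal/mol between the lowest and the highest value of the barrier in electronic energy above the reactant at its lowest located minimum at ωB97M-V/def2-TZVP//B3LYP-D3(BJ)/def2-SVP in the gas phase in the series.

Now the saddle points themselves, with one more convention: by bond order is meant the Wiberg bond order in the IAO basis, by charge the IAO charge, at B3LYP-D3(BJ)/def2-SVP. The transition state is central in all six members. On the forming bond, the optimised structures have B4-N8 at 1.73 Å at the transition state of the 2-furyl member, B4-N8 at 1.66 Å at the transition state of the pentafluorophenyl member and B4-N8 at 1.69 Å at the transition state of the propyl member.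

Now the breaking bond. In rising order of the length of B4-C2 at the transition state: the 2-furyl member, 1.99 Å; the 3,5-difluorophenyl member, 2.05 Å, and the 3-cyanophenyl member, 2.05 Å, and the 4-cyanophenyl member, 2.05 Å, and the pentafluorophenyl member, 2.08 Å, about the same; the propyl member, 2.12 Å.

Does the B4-C2 distance go along with the barrier?

Among the six members, in five of the nine pairs that differ in both, the lower barrier in electronic energy above the reactant at its lowest located minimum at ωB97M-V/def2-TZVP//B3LYP-D3(BJ)/def2-SVP in the gas phase goes with the longer B4-C2 distance at the transition state, in the other four with the shorter: the two do not go one way together.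

Next, the charge on B4. The saddle points carry a charge of 0.26 e on B4 at the transition state of the 2-furyl member, a charge of 0.28 e on B4 at the transition state of the 3-cyanophenyl member and a charge of 0.28 e on B4 at the transition state of the 4-cyanophenyl member. The other three members have a charge of 0.29 e on B4 at the transition state of the pentafluorophenyl member, a charge of 0.29 e on B4 at the transition state of the 3,5-difluorophenyl member and a charge of 0.34 e on B4 at the transition state of the propyl member.

Does the charge on B4 go along with the barrier?

Among the six members, in four of the seven pairs that differ in both, the lower barrier in electronic energy above the reactant at its lowest located minimum at ωB97M-V/def2-TZVP//B3LYP-D3(BJ)/def2-SVP in the gas phase goes with the less positive charge on B4 at the transition state, in the other three with the more positive: the two do not go one way together; in two further pairs the barrier differs though that charge does not.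

Now the reaction energies. In rising order of the reaction energy in electronic energy between the reactant and the product, each at its lowest located minimum at ωB97M-V/def2-TZVP//B3LYP-D3(BJ)/def2-SVP in the gas phase: the 4-cyanophenyl member, -2.3 kcal/mol, and the 3,5-difluorophenyl member, -1.9 kcal/mol, and the 3-cyanophenyl member, -1.9 kcal/mol, and the pentafluorophenyl member, -1.4 kcal/mol, about the same; the propyl member, 0.9 kcal/mol; the 2-furyl member, 6.0 kcal/mol.

Does the reaction energy go along with the barrier?

Among the six members, in every pair that differs in both, the lower barrier in electronic energy above the reactant at its lowest located minimum at ωB97M-V/def2-TZVP//B3LYP-D3(BJ)/def2-SVP in the gas phase goes with the lower reaction energy between the reactant and the product, each at its lowest located minimum.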